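Every bond stays in place on both sides of the step, and the start and the end share a single drawing. `c1cc2n(nc1-c1cc3c(C(N([C@@H](C)C4CC4)C3)=O)c(c1)C)[cH:6][c:2](n2)[NH:5][C:1]([CH2:3]C)=[O:4]` Look at the bond C1-N5. C1 carries O4 and the methylene C3 with its methyl group, while N5 carries H5 and C2 of the fused heteroaromatic ring system. Far away sits a lactam ring with a cyclopropyl-bearing side chain. What happens at C1-N5? What happens here is a rotation around the bond from carbon to nitrogen of an N-aryl amide. At the outset H5 stands on the side of O4, and at the finish C2 does. Both energies and geometries were computed with OrbMol v2, which is a neural network potential.

The forecaster saw a note on the starting form, the drawing and the kind of step, and no number. It read the outset as the less favoured cis arrangement, with the aryl group against methylene C3 and the amide hydrogen and carbonyl dipoles poorly aligned. It took the finish as the ordinary trans amide, where the ring could lie flat, the hydrogen on C6 could touch O4 weakly and the ring nitrogen could turn away from the oxygen lone pairs, and it therefore called the step downhill. It traced the barrier to breaking the overlap of the nitrogen lone pair with the carbonyl. It judged that the electron-poor ring, already competing for that lone pair, could accept it fully at the top and stabilise that point, which made the cost lower than for a simple secondary amide, and that the higher cis outset trimmed the climb further. It pictured C1-N5 losing its double-bond character and stretching at the top, and it gave the distant lactam portion no part in the motion.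

How tall is the barrier? Barriers start from the starting minimum, as gas-phase electronic energy, except where stated. The computation yields a climb of 12.9 kcal/mol in electronic energy to the saddle point. The path began from a single initial conformer. On the barrier in electronic energy the forecaster said 13.5 kcal/mol, which is 0.6 kcal/mol too high. OrbMol v2 approximates ωB97M-V in def2-TZVPD. The path also carries 17.8 kcal/mol in electronic energy for the reverse step and 11.7 kcal/mol as the free energy of activation at 298 K and one atmosphere (Grimme's treatment of low modes).

What does the geometry do along the way? C1-N5 measures 1.45 Å at the top, against 1.38 Å at the outset and 1.37 Å at the finish. On the axis at the saddle point the forecaster named 1.44 Å, which is 0.01 Å too short. The dihedral angle O4-C1-N5-H5 reads 67° at the top, against about 5° at the outset and about 180° at the finish. The dihedral angle O4-C1-N5-C2 passes from about 175° at the outset to -62° at the top and to about 0° at the finish. At the top H5 and C2 straddle the carbonyl plane and lean toward O4. The angle sum at N5 is 360° at the outset, about 340° at the top and 360° at the finish. The twist about N5-C2 (zero when flat) goes from about 20° at the outset to about 30° at the top and to about 0° at the finish. C1-O4 moves from 1.21 Å at the outset to 1.20 Å at the top and to 1.22 Å at the finish. C1-C3 is 1.51 Å at the outset, 1.50 Å at the top and 1.52 Å at the finish. The group joined through C3-C1 turns as well. Just one of the two ways over the top was followed.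

Where does the path end? Counted from the start, the final form is 4.9 kcal/mol lower in electronic energy. In free energy at 298 K, the end minus the start is -5.4 kcal/mol. The guess of -3.5 kcal/mol for end minus start in electronic energy was 1.4 kcal/mol too high.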